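`Cl/[CH:7]=[CH:3]/[CH:1]=[CH2:9].CC/[CH:5]=[CH:6]/C=O>>CC[C@H:5]1[CH2:9][CH:1]=[CH:3][C@H:7](Cl)[C@@H:6]1C=O`

`Cl/[CH:7]=[CH:3]/[CH:1]=[CH2:9].O=C/[CH:6]=[CH:5]/Cl>>O=C[C@@H:6]1[C@H:7](Cl)[CH:3]=[CH:1][CH2:9][C@H:5]1Cl`

As drawn, from left to right, either reaction is a Diels-Alder reaction.

The single change sits on C5: the ethyl member carries an ethyl group there, and the chloro member carries a chlorine atom. The rest of the two drawings is identical. The diene in both reactions is `[CH2:9]=[CH:1]/[CH:3]=[CH:7]/Cl`, a chain of four carbons, C7, C3, C1 and C9, with chlorine on C7 and a bare methylene end at C9. Its partner in each member is an unsaturated aldehyde, with the double bond C5-C6 and the formyl group on C6.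

In both reactions C9-C5 forms and C7-C6 forms, and no bond breaks. C9-C1, C3-C7 and C5-C6 each drop to a single bond, and C1-C3 rises to a double bond. The changed group therefore stands directly on an atom that gains a bond.

Each product is a cyclohexene, a six-membered carbon ring with its double bond at C1-C3. Around that ring, C7 carries chlorine, C6 the formyl group and C9 two hydrogens. In the chloro member's product, chlorine stands on both neighbours of C6.

For either member a barrier is the height above the separated molecules; all barriers here are electronic energies from one level, B3LYP-D3(BJ)/def2-SVP; at 1.0 kcal/mol or less a gap counts as too close to call; the geometries come from the gas phase for both media.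

The ethyl member's barrier stands at 11.3 kcal/mol and the chloro member's at 9.8 kcal/mol in the gas phase, a gap of 1.5 kcal/mol with the chloro member as the lower.

The ethyl member comes to a barrier of 11.8 kcal/mol in a conductor-like polarizable continuum model of toluene, the chloro member to one of 10.4 kcal/mol: the two lie 1.4 kcal/mol apart, and the chloro member has the lower barrier.

Between the gas phase and the conductor-like model of toluene the two barriers move by +0.5 kcal/mol (the ethyl member) and +0.6 kcal/mol (the chloro member); the gap between the two, counted as the chloro member's barrier less the ethyl member's, changes from -1.5 kcal/mol to -1.4 kcal/mol, by 0.1 kcal/mol.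

Taking the counted pairs of the class together, 3,493 pairs of 3,736 reactions, a single barrier moves by a median of 0.4 kcal/mol, the gap of a pair by a median of 0.2 kcal/mol, signs left aside; eight of ten gaps keep within 0.5 kcal/mol; among the 2,041 pairs with a called gap in the gas phase the order is the same in the conductor-like model of toluene for 1,891, the other way round for none and too close to call for 150; this pair is one of those counted.

Should a further pair of this class come up, the gap in the conductor-like model of toluene is estimated as the gap in the gas phase, plus or minus 0.5 kcal/mol in eight cases of ten; a single barrier is another matter: its median move, 0.4 kcal/mol, is at least twice the gap's, 0.2 kcal/mol; what is counted is how the change of medium carries through a pair, not the error of the continuum model.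

This pair's gap moves by 0.1 kcal/mol, within the 0.5 kcal/mol that eight of ten keep; the chloro member has the lower barrier in the gas phase and in the conductor-like model of toluene alike: the order holds.

How often such an estimate holds was counted on some computed cases of the class; for further cases it may hold less often.

The gas-phase barriers are better taken from ωB97M-V/def2-TZVP, which on the same geometries gives 18.4 kcal/mol for the ethyl member and 17.2 kcal/mol for the chloro member.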